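On seeing the two structures, the forecaster thought of a three-atom dipole adding across a double bond. Let us put the molecules down before we go through that reasoning. Here is the labelled reaction: `C[C:3](C)=[CH:9]N.[CH-:5]=[N+:8]=[CH2:1]>>C[C:3]1(C)[CH2:1][N:8]=[CH:5][CH:9]1N`. To fix the names, partner A is `[CH-:5]=[N+:8]=[CH2:1]`, which bears C1, C5 and N8, and partner B is `C[C:3](C)=[CH:9]N`, which bears C3 and C9. What can you read off the drawing? Two bonds form, C9-C5 and C3-C1, and they close a five-membered ring. C3 carries two methyl groups, and C9 carries the amino group. In the other molecule, C5 bears the formal negative charge, N8 the positive one, and C1 is the methylene end.

Now the reasoning. The forecaster reasoned that both molecules are rich in electrons and that the pairing should therefore be less than ideal. It thought the interaction that counts would run from the filled orbital of the alkene into the empty orbital of the dipole. The forecaster assumed that C3 is the nucleophilic carbon of the double bond and that C1 is the electrophilic end of the dipole. From this it expected C3-C1 to be the more advanced contact at the saddle point. The two methyl groups on C3 were expected to hamper the approach on that side. C9-C5 was expected to trail, with a greater separation between its atoms. For the barrier the forecaster guessed a moderate value, with the methyl groups expected to add to it and the polar alkene expected to help. Both new bonds would still be distant from their final lengths, so the forecaster expected the saddle point to come early on the path.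

What does the optimised saddle point look like? Take the bond at the amino-bearing carbon: the calculation finds C9-C5 measuring 2.58 Å at the transition state. The forecast of 2.50 Å for C9-C5 is 0.08 Å shorter than the calculated value and counts as a hit. At the far end of the path the same pair of atoms shows C9-C5 measuring 1.52 Å at the product end of the path. And the bond at the carbon with the two methyl groups? There the computed structure has C3-C1 measuring 2.28 Å at the transition state. On this second distance, the forecast of 2.25 Å for C3-C1 is 0.03 Å shorter than the calculated value and counts as a hit. Once the ring is closed you find C3-C1 measuring 1.56 Å at the product end of the path.

How much bonding goes with these distances? A word on the bookkeeping: the charges are IAO charges and the bond orders are of Wiberg's kind, in the IAO basis, at B3LYP-D3(BJ)/def2-SVP. For the two contacts, the bond order of C3-C1 at the transition state, 0.30, is larger than that of C9-C5, 0.23. The double bond of partner B retains a bond order of 1.49 for C3-C9 at the transition state, and inside partner A you find a bond order of 1.43 for C1-N8. Measured against the whole change, on average the two forming bonds stand at 27% of their change in bond order. As to where the saddle point sits on the path, the blind forecast that the transition state would be early holds: the transition state is early.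

Does charge pass between the two molecules? In the calculation, partner A has taken up 0.06 e of charge at the transition state.

Now you need energies, and with them a convention: what follows is electronic energy at ωB97M-V/def2-TZVP on geometries from B3LYP-D3(BJ)/def2-SVP in the gas phase wherever nothing else is named, with each barrier counted from the complex of the two partners. What does it cost to bring each molecule into the shape it has at the saddle point? The decomposition says that the 16.2 kcal/mol of electronic energy to distort partner A, the 7.7 kcal/mol of electronic energy to distort partner B and the electronic interaction energy of -13.8 kcal/mol between them add up to the barrier of 10.1 kcal/mol in electronic energy above the separated molecules at B3LYP-D3(BJ)/def2-SVP in the gas phase. Where does the path end? The closed ring comes with a reaction energy in electronic energy between the minima at the two ends of the path at ωB97M-V/def2-TZVP//B3LYP-D3(BJ)/def2-SVP in the gas phase that comes to -65.0 kcal/mol. How high is the climb from the complex? One functional gives a 19.3 kcal/mol barrier in electronic energy above the complex of the two partners at M06-2X/def2-TZVP//B3LYP-D3(BJ)/def2-SVP in the gas phase. The reference method returns an 18.5 kcal/mol barrier in electronic energy above the complex of the two partners at ωB97M-V/def2-TZVP//B3LYP-D3(BJ)/def2-SVP in the gas phase. The blind forecast of 12.0 kcal/mol for the barrier in electronic energy above the complex of the two partners at ωB97M-V/def2-TZVP//B3LYP-D3(BJ)/def2-SVP in the gas phase lies 6.5 kcal/mol under the calculated value.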